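The forecaster's first thought on seeing `C[S:1]Cc1ccoc1.C[CH:5](C)[Cl:4]>>C[S@@+:1](Cc1ccoc1)[CH:5](C)C.[Cl-:4]` was that two neutral molecules would here give a pair of ions. The step drawn here, read from left to right, is a bimolecular alkylation of a sulfide by an alkyl halide to a sulfonium salt. Partner A is `C[S:1]Cc1ccoc1`, which bears S1, and partner B is `C[CH:5](C)[Cl:4]`, which bears Cl4 and C5.

What should that step cost? The forecaster reasoned that passing from a neutral complex to an ion pair would take energy. What should the sulfur bring to it? S1 carries a methyl group and a methylene group joined to a furan ring. The forecaster argued that the furan ring would make S1 somewhat less nucleophilic. And the carbon under attack? C5 carries two methyl groups beside Cl4. The forecaster expected those methyl groups to raise the barrier, and it expected chloride to be a moderate leaving group. From these points the forecaster inferred a single figure for the barrier.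

What of the geometry? The forecaster pictured a transition state somewhat past the midpoint of the path. It expected the breaking bond to be stretched well beyond its normal length. It expected the forming bond to be substantially formed and still considerably longer than its final value. The forecaster inferred one length for each of the two bonds. It concluded that the transition state would be late.

What must the calculation establish before anything else? It must have a true saddle point, and the structure found has a single imaginary frequency of 309i cm-1. Along the path the bonds change in one stage.

How far has the chlorine moved away? The breaking bond runs from C5-Cl4 at 1.86 Å at the reactant end of the path to C5-Cl4 at 2.56 Å at the transition state. The forecast of 2.45 Å for C5-Cl4 is 0.11 Å shorter than the calculated value and counts as a hit.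

Then the bond to sulfur. The optimised saddle point has S1-C5 at 2.67 Å, set against S1-C5 at 1.86 Å at the product end of the path. The blind forecast of 2.35 Å for S1-C5 at the transition state is 0.32 Å shorter than the calculated value.

How straight is the line through the reacting carbon? The structure shows an angle S1-C5-Cl4 of 153° at the transition state.

Now the height of the climb. Energies are given in electronic energy at ωB97M-V/def2-TZVP//B3LYP-D3(BJ)/ma-def2-SVP (with p functions on hydrogen) in a conductor-like polarizable continuum model of acetonitrile, unless something else is named, and a barrier is counted from the complex of the two partners; the geometries were optimised in that medium too. How much hangs on the choice of functional and basis? The barrier in electronic energy above the complex of the two partners in a conductor-like polarizable continuum model of acetonitrile, always with the saddle point and the minima on both sides as optimised at B3LYP-D3(BJ)/ma-def2-SVP (with p functions on hydrogen), comes to 18.6 kcal/mol at B3LYP-D3(BJ)/ma-def2-SVP (with p functions on hydrogen), 21.0 kcal/mol at B3LYP-D3(BJ)/def2-TZVP, 28.4 kcal/mol at M06-2X/def2-TZVP, 27.6 kcal/mol at ωB97X-D/def2-TZVP and 27.6 kcal/mol at ωB97M-V/def2-TZVP. The blind forecast of 28.0 kcal/mol for the barrier in electronic energy above the complex of the two partners at ωB97M-V/def2-TZVP//B3LYP-D3(BJ)/ma-def2-SVP (with p functions on hydrogen) in a conductor-like polarizable continuum model of acetonitrile lies 0.4 kcal/mol over the calculated value and counts as a hit.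

And what lies at the far side of the saddle point? The path closes with a -1.6 kcal/mol reaction energy in electronic energy between the minima at the two ends of the path at ωB97M-V/def2-TZVP//B3LYP-D3(BJ)/ma-def2-SVP (with p functions on hydrogen) in a conductor-like polarizable continuum model of acetonitrile.

Where does the cost of the climb sit? The electronic distortion energy of partner B at B3LYP-D3(BJ)/ma-def2-SVP (with p functions on hydrogen) in a conductor-like polarizable continuum model of acetonitrile, 23.5 kcal/mol, is larger than that of partner A, 0.4 kcal/mol. Against that stands an electronic interaction energy of -10.8 kcal/mol between the two distorted partners at the transition state at B3LYP-D3(BJ)/ma-def2-SVP (with p functions on hydrogen) in a conductor-like polarizable continuum model of acetonitrile.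

Charges and bond orders come next, and the charges are IAO charges and the bond orders are of Wiberg's kind, in the IAO basis, at B3LYP-D3(BJ)/ma-def2-SVP (with p functions on hydrogen). Which orbital pair faces which? The gap from the HOMO of partner A to the LUMO of partner B at B3LYP-D3(BJ)/ma-def2-SVP (with p functions on hydrogen), 6.4 eV, is smaller than the gap from the HOMO of partner B to the LUMO of partner A at B3LYP-D3(BJ)/ma-def2-SVP (with p functions on hydrogen), 8.0 eV. Which way has electron density gone by the saddle point? Partner A has given up 0.24 e of charge at the transition state, and partner B has taken up 0.24 e of charge at the transition state. On the chlorine, the path runs from a charge of -0.22 e on Cl4 at the reactant end of the path to a charge of -0.75 e on Cl4 at the transition state. On the sulfur, it runs from a charge of 0.03 e on S1 at the reactant end of the path to a charge of 0.19 e on S1 at the transition state.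

What remains to be settled is where on the path this saddle point stands. The structure has a bond order of 0.29 for S1-C5 and a bond order of 0.32 for C5-Cl4. S1-C5 has made 31% of its change in bond order, and C5-Cl4 has made 65% of its change in bond order. On average the two forming and breaking bonds stand at 48% of their change in bond order. The blind forecast that the transition state would be late does not hold: this is a central transition state.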